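`CO[C@H:7]1[CH:4]=[C:5](C=O)[C:3]1=O>>CO/[CH:7]=[CH:4]\[C:5](C=O)=[C:3]=O`

`CO[C@@H:7]1[CH:4]=[C:5](c2ccoc2)[C:3]1=O>>CO/[CH:7]=[CH:4]\[C:5](c1ccoc1)=[C:3]=O`

Each of the two reactions drawn here, read from left to right, is an electrocyclic ring opening of a cyclobutenone to a vinylketene.

Same in both members: a cyclobutenone, with a four-membered ring made of C3, C5, C4 and C7. C3 is the ring carbonyl carbon, C4 and C5 share the ring double bond, and C7 is the saturated ring carbon, carrying a methoxy group and one hydrogen. C4 carries one hydrogen too. One bond breaks, C3-C7, and the ring opens there; no bond forms between atoms that were unbonded. As drawn, C3-C5 rises to a double bond, C4-C7 rises to a double bond and C5-C4 drops to a single bond.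

The one group that changes is the one on C5. In the formyl member it is an aldehyde group, attached through its carbonyl carbon. In the 3-furyl member it is a furan ring, attached through a ring carbon that is not next to the ring oxygen. C5 is neither end of the breaking bond, but it is directly bonded to C3, which loses the C3-C7 bond. Each product is an open-chain vinylketene: C3 keeps its oxygen as the ketene end, C5 keeps its group and stays bonded to C4, and the methoxy group stays on C7.

No lower barrier is named where the two lie within 1.0 kcal/mol; the energies at both levels rest on the geometries optimised at B3LYP-D3(BJ)/def2-SVP; every barrier below is an electronic energy in the gas phase; both members' barriers are counted from the reactant at its lowest located minimum.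

At B3LYP-D3(BJ)/def2-SVP one finds a barrier of 28.5 kcal/mol for the formyl member and of 33.6 kcal/mol for the 3-furyl member; between the two lies a gap of 5.1 kcal/mol, the formyl member being the lower.

For the formyl member the barrier at ωB97M-V/def2-TZVP is 33.3 kcal/mol, for the 3-furyl member it is 38.5 kcal/mol, a gap of 5.2 kcal/mol with the formyl member as the lower.

From B3LYP-D3(BJ)/def2-SVP to ωB97M-V/def2-TZVP the formyl member's barrier moves by +4.8 kcal/mol and the 3-furyl member's by +4.9 kcal/mol; with its sign, as the 3-furyl member's barrier less the formyl member's, the gap reads +5.1 kcal/mol and then +5.2 kcal/mol: a move of 0.1 kcal/mol.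

Taking the counted pairs of the class together, 350 pairs of 307 reactions, the median size of a barrier's move is 3.1 kcal/mol, that of a gap's move 0.5 kcal/mol; 0.9 kcal/mol or less is the move of eight gaps in ten; where the gap is called at B3LYP-D3(BJ)/def2-SVP, in 237 pairs, the order holds at ωB97M-V/def2-TZVP in 192, turns in none and is too close to call in 45; this pair is one of those counted.

Should a further pair of this class come up, the gap at ωB97M-V/def2-TZVP is estimated as the gap at B3LYP-D3(BJ)/def2-SVP, plus or minus 0.9 kcal/mol in eight cases of ten; against a gap's 0.5 kcal/mol, a barrier's own median move is 3.1 kcal/mol: twice as much or more; these numbers are on the change of level alone, not on how true either level is.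

This pair's gap moves by 0.1 kcal/mol, within the allowance of 0.9 kcal/mol; the pair's order holds: the formyl member has the lower barrier at B3LYP-D3(BJ)/def2-SVP and at ωB97M-V/def2-TZVP.

How often such an estimate holds was counted on some computed cases of the class; for further cases it may hold less often.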